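Which bonds have to be made and broken in `C1C[C:4](=[O+:3][O-:5])C1.N#Cc1ccc(C[SH:9])cc1>>N#Cc1ccc(C[S:9][C:4]2([O:3][OH:5])CCC2)cc1`? As drawn, from left to right, this step is an addition of the S-H bond of a single thiol molecule across a carbonyl oxide, computed in the gas phase. The new bonds are C4-S9 and O5-H9, and the bond that breaks is S9-H9. H9 passes from S9 to O5.

What is the carbonyl oxide on the left, `C1C[C:4](=[O+:3][O-:5])C1`? Its ring has four carbons: C4 and three methylene groups. C4 is bonded to the two methylene groups next to it and carries a double bond to O3. O3 has a formal positive charge and a single bond to O5, the terminal oxygen, which has a formal negative charge.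

What is the thiol, `N#Cc1ccc(C[SH:9])cc1`? S9 carries H9 and a methylene group. That methylene group stands on a benzene ring, and the ring position opposite it bears the cyano group.

What stands on the right, `N#Cc1ccc(C[S:9][C:4]2([O:3][OH:5])CCC2)cc1`? It is one neutral molecule, and neither oxygen bears a formal charge. C4-O3 drops to a single bond. C4 now has four single bonds: two to the methylene groups of the ring, one to O3 and one to S9. S9 links C4 to the methylene group of the cyanobenzyl unit, as a sulfide sulfur.

Where do the two atoms of the broken bond end up? The chain C4, O3, O5 takes them at its two ends: S9 on C4 and the former H9 on O5. The oxygen chain, with H9 at its end, is a hydroperoxy group on C4.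

Electronic energies in the gas phase are used throughout; a reaction energy is the difference between the separate, relaxed molecules of the two sides; the two levels differ in how the energy is computed, not in the structures: the geometries are those of B3LYP-D3(BJ)/def2-SVP. This step's reaction energy is -51.6 kcal/mol at M06-2X/def2-TZVP and -50.9 kcal/mol at ωB97M-V/def2-TZVP; the shift is +0.7 kcal/mol. Over 92 counted steps of this class, shifts run from +0.7 kcal/mol to +1.2 kcal/mol in eight cases of ten, with a median of +0.9 kcal/mol; this step, one of those counted, lies at the lower end of that span. Given a further step of the class, add 0.9 kcal/mol to the value at M06-2X/def2-TZVP, and the result estimates that step's reaction energy at ωB97M-V/def2-TZVP, with a margin of 0.3 kcal/mol, that span's farthest reach from its median; the margin is on the shift between the two levels alone, not on how accurate either level is. This step by the rule: -51.6 kcal/mol plus 0.9 kcal/mol comes to -50.7 kcal/mol, against -50.9 kcal/mol at ωB97M-V/def2-TZVP, a gap of 0.2 kcal/mol, inside the margin; taken over unchanged, the value at M06-2X/def2-TZVP would lie 0.7 kcal/mol from the one at ωB97M-V/def2-TZVP.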